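The rings here are a benzene, a triazole, a piperidine and a pyridine, and the drawing gives their joins: `c1c(ncc(c1)F)[O:6][CH2:8][C@@H:5]1[CH2:7][CH2:3][CH2:9][N:2]([C:1]([c:4]2c(-n3nccn3)ccc(c2)C)=O)[CH2:10]1`. The benzene carries a methyl group, and at C4 it carries the carbonyl carbon C1. On the ring carbon beside C4 sits the triazole, attached through its central nitrogen. The source of both geometries and energies is OrbMol v2, which is a neural network potential. The bond C1-N2 makes the link an amide and puts the piperidine nitrogen in the moving part. From N2 the ring runs through C9, C3, C7, C5 and C10, and C10-N2 closes it. Among the ring carbons, only C5 bears a substituent, and it is a stereocentre. Its arm is the methylene C8, then the ether oxygen O6, then the pyridine. The pyridine nitrogen sits beside the carbon holding O6, and fluorine sits on the carbon opposite that one. The benzene and its triazole hang off N2 through C1 and stay outside the moving part. The motion is a piperidine ring leaving its chair. The drawing leaves several things open. Which chair does the ring begin from, given the arm on C5? What shape does it reach? Does the arm stay still as the ring folds? What becomes of the geometry at N2 at the top of the climb, and how does the amide sit about C1-N2? How high is the climb, and where does it end? The chair is the one in which C8 on C5 is equatorial. The ring begins as a chair and finishes as a twist-boat. C5-C8 turns as well on the way. The total of the bond angles around N2 reads 358° at the saddle, against about 355° in the chair and about 355° in the twist-boat. The potential approximates ωB97M-V in def2-TZVPD. At the saddle point the tilt about C1-N2, counted from flat, comes to about 0°. Counting starts at the starting minimum, with gas-phase electronic energy. The ring has to cross a barrier of 7.5 kcal/mol. The path started from a single initial conformer. The step ends 2.5 kcal/mol above its start, which leaves a barrier of 5.0 kcal/mol for the way back. The step stops before the inverted chair, which was not calculated.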